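You asked: how high is the barrier for this step, and which of the many numbers people quote is the barrier?

Let us begin with what is drawn. In `CO[CH2:1][Br:3]` the methylene carbon C1 carries Br3 and the oxygen of a methoxy group. In `CCOC(=O)C[S:4]C` the sulfur S4 carries a methyl group and a methylene group that leads on to an ethyl ester. The whole step reads `CCOC(=O)C[S:4]C.CO[CH2:1][Br:3]>>CCOC(=O)C[S@+:4](C)[CH2:1]OC.[Br-:3]`. The S4-C1 bond forms and the C1-Br3 bond breaks, and two neutral molecules give a cation and a bromide anion.

The step drawn here, read from left to right, is a bimolecular alkylation of a sulfide by an alkyl halide to a sulfonium salt.

Before any calculation, what might one guess from these structures? One would expect the oxygen lone pair next to C1 to stabilise positive charge building on C1 in the transition state. A good leaving group on a primary carbon should help as well. The forecaster judged sulfur a soft partner for such a carbon. The nearby ester group should dampen the nucleophilicity of S4 a little. On balance the forecaster expected these effects to keep the barrier down. For the energy of the whole step, the forecaster reasoned that the new S4-C1 bond would be weaker than the C1-Br3 bond. It reasoned that solvation of the two ions should compensate for this. It concluded that the step should run downhill.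

Now to the calculation, and to its convention: barriers are counted from the separated molecules; unless something else is named they are given in electronic energy, in a conductor-like polarizable continuum model of acetonitrile, at ωB97M-V/def2-TZVP//B3LYP-D3(BJ)/ma-def2-SVP (with p functions on hydrogen); the geometries were optimised in that medium too.

On that footing the calculation finds a barrier of 7.6 kcal/mol in electronic energy above the separated molecules at ωB97M-V/def2-TZVP//B3LYP-D3(BJ)/ma-def2-SVP (with p functions on hydrogen) in a conductor-like polarizable continuum model of acetonitrile. On this figure, the blind forecast of 11.0 kcal/mol for the barrier in electronic energy above the separated molecules at ωB97M-V/def2-TZVP//B3LYP-D3(BJ)/ma-def2-SVP (with p functions on hydrogen) in a conductor-like polarizable continuum model of acetonitrile lies 3.4 kcal/mol over the calculated value.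

Now keep the saddle point exactly where it is and change only the kind of energy, one term at a time. Zero-point energy is the energy of vibration that every molecule retains even in its lowest vibrational state. With that term included, the count stands at a barrier of 7.8 kcal/mol in electronic energy with zero-point energy above the separated molecules at ωB97M-V/def2-TZVP//B3LYP-D3(BJ)/ma-def2-SVP (with p functions on hydrogen) in a conductor-like polarizable continuum model of acetonitrile. The next kind gives a barrier of 8.3 kcal/mol in enthalpy above the separated molecules at ωB97M-V/def2-TZVP//B3LYP-D3(BJ)/ma-def2-SVP (with p functions on hydrogen) in a conductor-like polarizable continuum model of acetonitrile. Then comes the free energy, with a barrier of 18.2 kcal/mol in free energy (harmonic, 1 atm) above the separated molecules at ωB97M-V/def2-TZVP//B3LYP-D3(BJ)/ma-def2-SVP (with p functions on hydrogen) in a conductor-like polarizable continuum model of acetonitrile. The treatment of the low modes gives a barrier of 20.2 kcal/mol in free energy (low modes after Grimme, 1 atm) above the separated molecules at ωB97M-V/def2-TZVP//B3LYP-D3(BJ)/ma-def2-SVP (with p functions on hydrogen) in a conductor-like polarizable continuum model of acetonitrile. A change of standard state on the harmonic route gives a barrier of 16.3 kcal/mol in free energy (harmonic, 1 M) above the separated molecules at ωB97M-V/def2-TZVP//B3LYP-D3(BJ)/ma-def2-SVP (with p functions on hydrogen) in a conductor-like polarizable continuum model of acetonitrile. The same standard state with the Grimme treatment gives a barrier of 18.3 kcal/mol in free energy (low modes after Grimme, 1 M) above the separated molecules at ωB97M-V/def2-TZVP//B3LYP-D3(BJ)/ma-def2-SVP (with p functions on hydrogen) in a conductor-like polarizable continuum model of acetonitrile. Keep both labels, the kind of energy and the zero, attached to any barrier you quote.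

That brings us to the zero itself. Every barrier up to here starts from the separated molecules. The two partners also form a complex, and this minimum at the reactant end of the path is a starting point of its own. Counted from there, the calculation has a barrier of 10.9 kcal/mol in electronic energy above the complex of the two partners at ωB97M-V/def2-TZVP//B3LYP-D3(BJ)/ma-def2-SVP (with p functions on hydrogen) in a conductor-like polarizable continuum model of acetonitrile. The matching free energy from that zero comes out as a barrier of 11.2 kcal/mol in free energy (harmonic, 1 M) above the complex of the two partners at ωB97M-V/def2-TZVP//B3LYP-D3(BJ)/ma-def2-SVP (with p functions on hydrogen) in a conductor-like polarizable continuum model of acetonitrile. How far apart do the two zeros lie? Counted from the complex of the two partners the barrier in electronic energy at B3LYP-D3(BJ)/ma-def2-SVP (with p functions on hydrogen) in a conductor-like polarizable continuum model of acetonitrile is 4.5 kcal/mol higher than counted from the separated molecules. One caution: in a basis of this size each partner borrows the other's basis functions once the two are close, which lowers the complex and the transition state by a few kcal/mol against the separated molecules (basis-set superposition).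

Finally, let us see where the step leads. The step has a reaction energy in electronic energy between the minima at the two ends of the path at ωB97M-V/def2-TZVP//B3LYP-D3(BJ)/ma-def2-SVP (with p functions on hydrogen) in a conductor-like polarizable continuum model of acetonitrile that comes to -0.9 kcal/mol. The geometry method shows a reaction energy in electronic energy between the minima at the two ends of the path at B3LYP-D3(BJ)/ma-def2-SVP (with p functions on hydrogen) in a conductor-like polarizable continuum model of acetonitrile that comes to -0.9 kcal/mol. The separated species show a reaction energy in electronic energy between the separate, relaxed molecules of the two sides at ωB97M-V/def2-TZVP//B3LYP-D3(BJ)/ma-def2-SVP (with p functions on hydrogen) in a conductor-like polarizable continuum model of acetonitrile that comes to 0.9 kcal/mol. The blind forecast of -4.0 kcal/mol for the reaction energy in electronic energy between the separate, relaxed molecules of the two sides at ωB97M-V/def2-TZVP//B3LYP-D3(BJ)/ma-def2-SVP (with p functions on hydrogen) in a conductor-like polarizable continuum model of acetonitrile lies 4.9 kcal/mol under the calculated value.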